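The groups next to the metal come first, and this is the step: `[Rh+2:3]<-1<-2<-3<-4(<-[n:4]5c(cc(Nc6cc(ccc6)Cl)nc5-c5cncc[cH:1]5)C(F)(F)F)(<-[c]5(C)[c]4([c]1(C)[c-]2(C)[c]35C)C)[O:5]C(=[O:6])C>>[Rh+2:3]<-1<-2<-3<-4<-5(<-[c-]6(C)[c]4([c]1(C)[c]2(C)[c]63C)C)([c:1]1ccncc1-c1[n:4]5c(C(F)(F)F)cc(Nc2cccc(c2)Cl)n1)<-[O:5]=C(C)[OH:6]`. In the starting complex Rh3 holds pentamethylcyclopentadienyl and acetate. The third neighbour of Rh3 is N4, a nitrogen of a six-membered pyrimidine ring. Arrows mark atoms through which ligands lend electrons to the metal, and arrows from neighbouring carbons stand for one side-on hold. The acetate sits on Rh3 through O5 alone, and O6 is its carbonyl oxygen, doubly bonded to the carboxylate carbon. The origin of both energies and geometries is the neural network potential OrbMol v2. Before going on, one note on where the step begins. Opening the carboxylate chelate comes before this step and is not in the barrier.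

Now the substrate. The pyrimidine carries a trifluoromethyl group on the carbon beside N4, and another ring carbon carries an amino link to a chlorophenyl ring. The carbon between the two ring nitrogens holds a pyridine ring. C1 is the pyridine carbon next to that junction, opposite the pyridine nitrogen, and it carries H1.

The step is a metalation of an aromatic carbon by rhodium, with the proton passed to a bound carboxylate. In the drawing Rh3-C1 and H1-O6 form while C1-H1 breaks. At the finish, Rh3, N4, the two junction carbons and C1 make a five-membered ring, and O5 stays on the metal, now as part of acetic acid with the former H1 on O6.

The drawing gives the two ends and leaves the path open. How far has C1 come toward the metal at the top? Where does H1 stand by then? Do N4 and O5 hold on throughout? What angles do the atoms take around the metal and around H1? And how far uphill is the top, and where does the end lie?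

Take the metal and carbon first. Rh3-C1 stands at 2.27 Å at the top, against 2.84 Å at the outset and 2.03 Å at the finish. Then follow the hydrogen. At the outset C1-H1 is 1.08 Å, at the top 1.32 Å, and at the top H1-O6 is 1.34 Å, at the finish 0.98 Å. Next come the two atoms that stay on the metal. Rh3-N4 runs from 2.18 Å at the outset to 2.20 Å at the top and to 2.17 Å at the finish. Rh3-O5 runs from 2.03 Å at the outset to 2.08 Å at the top and to 2.16 Å at the finish. The angle C1-H1-O6 is 162° at the top, and the angle O5-Rh3-C1 is 101° at the top. The angle N4-Rh3-C1 goes from 76° at the top to 78° at the finish.

Now the energies. OrbMol v2 imitates ωB97M-V/def2-TZVPD; a small network trained at that level on similar steps corrected its electronic energies. The complex bears one positive charge in all, with no counterion. Counting starts at the starting minimum, with gas-phase electronic energy. The step climbs to a saddle point 7.5 kcal/mol above the start. One starting conformer stands behind the barrier. The end lies 11.3 kcal/mol below the start. The profile also holds a barrier of 18.8 kcal/mol for the way back. Zero-point energy is not part of the electronic energies, while a hydrogen moves in this step.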